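`[CH2:8]=[N+:3]=[N-:5].CC/[CH:2]=[CH:1]/[N+](=O)[O-]>>CC[C@H:2]1[CH2:8][N:3]=[N:5][C@@H:1]1[N+](=O)[O-]`

`[CH2:8]=[N+:3]=[N-:5].O=[N+]([O-])/[CH:1]=[CH:2]/C1CC1>>O=[N+]([O-])[C@@H:1]1[N:5]=[N:3][CH2:8][C@H:2]1C1CC1`

Each of the two reactions drawn here, read from left to right, is a 1,3-dipolar cycloaddition of a diazo compound to an alkene.

The single change between the two structures is the group on C2: an ethyl group in the ethyl member, a cyclopropyl group in the cyclopropyl member, whose three carbons form a ring of their own. One partner in both reactions is diazomethane, a chain of the three atoms C8, N3 and N5, with a formal positive charge on the central N3 and a formal negative charge on the terminal N5. The other partner is an alkene with its double bond between C1 and C2. C1 carries a nitro group and one hydrogen; C2 carries one hydrogen and the changed group. Two bonds form, C8-C2 and N5-C1, and no bond is drawn as breaking. C8-N3 drops to a single bond, and C2-C1 drops to a single bond. The changed group stands directly on a reacting atom, C2, which gains a bond to C8; the nitro group stands on C1, which gains a bond to N5. Each product is a five-membered ring of C8, N3, N5, C1 and C2, with a double bond joining N3 and N5, the nitro group on C1 and the ethyl or cyclopropyl group on C2. N3 and N5 carry no formal charge in the ring.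

Electronic energy and the level B3LYP-D3(BJ)/def2-SVP apply to every barrier here; the energies in both media rest on the geometries optimised in the gas phase; which barrier is the lower is said only for gaps over 1.0 kcal/mol; the zero of both barriers is the separated molecules. For the ethyl member the barrier in the gas phase is 7.1 kcal/mol, for the cyclopropyl member it is 8.0 kcal/mol, a gap of 0.9 kcal/mol: too close to call. In a conductor-like polarizable continuum model of toluene, the ethyl member has a barrier of 6.3 kcal/mol and the cyclopropyl member one of 7.5 kcal/mol, a gap of 1.2 kcal/mol with the ethyl member as the lower. From the gas phase to the conductor-like model of toluene the ethyl member's barrier moves by -0.8 kcal/mol and the cyclopropyl member's by -0.5 kcal/mol; the gap between the two, counted as the cyclopropyl member's barrier less the ethyl member's, changes from +0.9 kcal/mol to +1.2 kcal/mol, by 0.3 kcal/mol. Across 121 counted pairs of 138 reactions in this class, barriers move by 0.5 kcal/mol in the median, gaps by 0.3 kcal/mol, each taken without its sign; in eight of ten pairs the gap moves by 0.6 kcal/mol at most; the order that is called in the gas phase, in 101 pairs, stands in the conductor-like model of toluene in 100, is turned round in none and is too close to call in 1; this pair is one of those counted. As for a further pair of this class, the gap in the gas phase stands for the gap in the conductor-like model of toluene, give or take 0.6 kcal/mol in eight cases of ten; against a gap's 0.3 kcal/mol, a barrier's own median move is 0.5 kcal/mol: more, but not twice as much; none of these numbers says how accurate the continuum model is. With 0.3 kcal/mol, the move of this pair's gap lies within the allowance of 0.6 kcal/mol; and an order that cannot be called in the gas phase is called in the conductor-like model of toluene: the lower barrier is the ethyl member's.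

How often such an estimate holds was counted on some computed cases of the class; for further cases it may hold less often.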